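As drawn in `CC(=O)O[c:7]1nc[cH:6][n:3][n:8]1.c1cncc([C:5]#[CH:4])c1>>CC(=O)O[c:7]1nc[cH:6][c:5](-c2cccnc2)[cH:4]1.[N:3]#[N:8]`, an acetoxy group sits on C7 of the ring on the left, a pyridine ring sits on C5 of the alkyne, and hydrogen sits on both C4 and C6. The step drawn here, read from left to right, is a Diels-Alder reaction of a triazine or pyridazine with an alkyne in which dinitrogen leaves in the same kinetic step. From the saddle point the path followed at this level leads down to the aromatic ring and dinitrogen and passes the bicyclic adduct's geometry without stopping at a minimum. The molecule on the left is a triazine, a six-membered ring of three nitrogens and three carbons. N8 and N3 are neighbours in it; C7 is bonded to N8 and to the third ring nitrogen, and C6 is bonded to N3 and to an unlabelled ring carbon, which places C7 and C6 opposite each other. The partner is a terminal alkyne, an ethynylpyridine: C4 and C5 share the triple bond, and C5 is attached to a pyridine carbon one atom removed from that ring's nitrogen. The acetoxy group is an acetate ester, attached to C7 through its single-bonded oxygen. Two molecules stand on the product side. One is dinitrogen, N3 and N8 joined by a triple bond. The other is a bipyridine carrying the acetoxy group: its new pyridine ring consists of C7, C4, C5, C6, the unlabelled carbon and the nitrogen bonded to C7 in the triazine. The new bonds are C7-C4 and C6-C5. The bonds C7-N8 and N3-C6 are gone. C4-C5, the triple bond of the alkyne, is a bond of the new ring on the product side. In that ring C4 stands between C7 and C5. Each reaction energy is taken between the separate, relaxed molecules of the two sides; the energies are electronic, in the gas phase; the geometries come from B3LYP-D3(BJ)/def2-SVP and stay the same at both levels. From B3LYP/def2-SVP to B3LYP-D3(BJ)/def2-SVP this step's reaction energy goes from -95.3 kcal/mol to -99.4 kcal/mol, a shift of -4.1 kcal/mol. Within the class, over 156 counted steps, the shift has its median at -3.9 kcal/mol; -5.6 kcal/mol to -2.8 kcal/mol holds eight of ten; this step, one of those counted, lies inside that span. On a further step of the class, take 3.9 kcal/mol off its reaction energy at B3LYP/def2-SVP to estimate the one at B3LYP-D3(BJ)/def2-SVP, give or take 1.7 kcal/mol, that span's farthest reach from its median; it is the shift's spread that the margin measures: how near either level comes to the true value is another matter. On this step: -95.3 kcal/mol less 3.9 kcal/mol gives -99.2 kcal/mol, against -99.4 kcal/mol at B3LYP-D3(BJ)/def2-SVP; the difference, 0.2 kcal/mol, is inside the margin.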